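Picture what the forecaster had to work with: the two drawn structures, the list of bonds that change, and the name of the method. What did it lack? Every number of the calculation. Here is the step as drawn: `N1[C@@H:1]2[CH:8]=[CH:4][CH2:5][C@H:3]12>>N1[CH:1]=[CH:8][CH:4]=[CH:5][CH2:3]1`.

Read the reactant `N1[C@@H:1]2[CH:8]=[CH:4][CH2:5][C@H:3]12` with me. A nitrogen atom bridges C1 and C3, which closes a ring of three atoms on the edge of a carbon ring of five. C1 is bonded to C8, C8 is double-bonded to C4, C4 is bonded to C5, and C5 is bonded to C3. H5 sits on C5. Which bonds must change? C1-C3 breaks, C5-H5 breaks, and C3-H5 forms. In the product `N1[CH:1]=[CH:8][CH:4]=[CH:5][CH2:3]1` the nitrogen atom is a member of a ring of six, and the former H5 sits on C3. The reacting atoms form a ring of six atoms at the saddle point.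

How did the forecaster reason toward a barrier? The forecaster reasoned that the vinyl group on C1 and the lone pair on nitrogen would both help the cleavage of C1-C3. It thought that a hydrogen shift between neighbouring carbons would be demanding on its own. The forecaster argued that coupling the two should place the barrier above that of a plain ring opening and below that of a bare hydrogen shift in an alkane.

And the geometry? The forecaster held that C1-C3 should be largely gone at the saddle point, since it expected the delocalised system to be needed for the hydrogen to attach to C3. It pictured H5 bridging C5 and C3, and it expected the new bond to hydrogen to be about as much made as unmade. The forecaster judged that the hydrogen transfer would fall short of the middle and that the carbon-carbon cleavage would lie beyond it, so it guessed a central transition state.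

Now the calculation, geometry before energy. In the reactant it gives C1-C3 measuring 1.50 Å in the reactant as the data set optimised it and C5-H5 measuring 1.10 Å. At the saddle point it gives 1.46 Å for C3-H5 and 1.23 Å for C5-H5 and 2.20 Å for C1-C3 at the transition state. A word on definitions: the bond orders are of Wiberg's kind, in the IAO basis and the charges are IAO charges, at B3LYP-D3(BJ)/def2-SVP on the data set's geometries. How far has each bond come? C1-C3 stands at 71% of its change in bond order at the transition state, while C5-H5 stands at 39% of its change in bond order and C3-H5 stands at 34% of its change in bond order. Averaged over them, on average the three forming and breaking bonds stand at 48% of their change in bond order. The calculation also gives a synchronicity of 0.76 at the transition state.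

You now need a convention for the energies: energies are given in electronic energy with zero-point energy at B97-D3/def2-mSVP in the gas phase, unless something else is named, and a barrier is counted from the reactant as the data set optimised it. The energies at B97-D3/def2-mSVP are those of the data set of Grambow, Pattanaik and Green; the set checked that the motion of the imaginary mode fits the bonds that change and reports no path followed down from the saddle point; bond orders, charges and any energy named at B3LYP-D3(BJ)/def2-SVP are ours, on the data set's geometries. How high is the climb? The calculation gives a 47.6 kcal/mol barrier in electronic energy with zero-point energy at B97-D3/def2-mSVP in the gas phase (above the reactant as the data set optimised it). Between the two sides it gives a reaction energy of -17.0 kcal/mol in electronic energy with zero-point energy at B97-D3/def2-mSVP in the gas phase (between the two sides as the data set optimised them). For the way back it gives a 64.6 kcal/mol reverse barrier in electronic energy with zero-point energy at B97-D3/def2-mSVP in the gas phase (above the product as the data set optimised it).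

That leaves the verdicts, guess by guess. On the barrier: the blind forecast of 39.0 kcal/mol for the barrier in electronic energy with zero-point energy at B97-D3/def2-mSVP in the gas phase (above the reactant as the data set optimised it) came out 8.6 kcal/mol too low. On the breaking carbon-carbon bond: the blind forecast of 2.20 Å for C1-C3 at the transition state came out exactly right, which counts as a hit. On the new bond to hydrogen: the forecast of 1.42 Å for C3-H5 came out 0.04 Å too short, which counts as a hit. On the look of the saddle point: the blind forecast that the transition state would be central holds: this is a central transition state.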